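In `C/[CH:1]=[CH:2]/[CH2:7][O:6]/[CH:9]=[CH:8]/CC#N` an ether oxygen, O6, joins two unsaturated arms. On one side it is bonded to the methylene carbon C7, which leads on to the double bond between C2 and C1; C1 carries a methyl group. On the other side O6 is bonded to C9, which is doubly bonded to C8; C8 carries a methylene group that ends in a cyano group. The six labelled atoms make up the chain that reacts.

Which bonds must change to reach `C[C@@H:1]([CH:2]=[CH2:7])[C@@H:8](CC#N)[CH:9]=[O:6]`? C8-C1 forms. O6-C7 breaks. C9-O6 rises to a double bond and C7-C2 rises to a double bond, while C8-C9 drops to a single bond and C2-C1 drops to a single bond. The product is an aldehyde with a terminal vinyl group, and C1 and C8 have become neighbouring stereocentres. At the transition state the reacting atoms form a ring of six atoms, in the chair shape.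

What would one expect from the structures alone? The forecaster reasoned that a six-atom shift of this kind should pass through a single transition state with both bond changes in progress. It reasoned, mistakenly, that the ether oxygen would stabilise developing positive character on the allyl fragment (the departing oxygen instead stabilises negative character on the other, enolate-like fragment), and inferred that the breaking of the carbon-oxygen bond should run ahead of the making of the carbon-carbon bond. The forecaster judged that the two events would be fairly synchronous, and on that ground it expected a central transition state. The cyanomethyl group was thought to lower the barrier slightly by its inductive pull, and the methyl group was expected to help little. The forecaster concluded that the barrier should be that of a substituted aliphatic ether of this type in the gas phase.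

Before the path is followed, two conventions are needed. For the energies, the level is B3LYP-D3(BJ)/def2-SVP in the gas phase and the energies are given in electronic energy, unless something else is named; a barrier is counted from the minimum at the reactant end of the path. For the bonds, the bond orders are of Wiberg's kind, in the IAO basis.

Where do the two ends of the chain, C1 and C8, stand near the start of the stretch, and how intact is the link from O6 to C7? In the calculation, at 2% of the stretch of the path in which the bonds change the electronic energy at B3LYP-D3(BJ)/def2-SVP in the gas phase is 13.1 kcal/mol above the minimum at the reactant end of the path, with C8-C1 at 2.72 Å (bond order 0.04), O6-C7 at 1.49 Å (0.86).

How high is the top of the path? The computed profile has a barrier in electronic energy above the minimum at the reactant end of the path at B3LYP-D3(BJ)/def2-SVP in the gas phase that comes to 26.1 kcal/mol. Single points on the same geometries yield a barrier in electronic energy above the minimum at the reactant end of the path at ωB97M-V/def2-TZVP//B3LYP-D3(BJ)/def2-SVP in the gas phase that comes to 32.0 kcal/mol. On the height: the blind forecast of 26.0 kcal/mol for the barrier in electronic energy above the minimum at the reactant end of the path at B3LYP-D3(BJ)/def2-SVP in the gas phase was 0.1 kcal/mol too low, which counts as a hit.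

Where along the bond changes does that top lie? The transition state comes at 41% of the stretch of the path in which the bonds change. As to its position, the blind forecast that the transition state would be central holds: judged by how far the bond changes have come, the transition state is central.

The next thing to look at is the same pair of contacts just past the top. There, at 51% of the stretch of the path in which the bonds change the electronic energy at B3LYP-D3(BJ)/def2-SVP in the gas phase is 25.0 kcal/mol above the minimum at the reactant end of the path, with C8-C1 at 2.29 Å (bond order 0.42), O6-C7 at 2.09 Å (0.26).

Do the two bonds change side by side? O6-C7 is half changed at 35% of the stretch of the path in which the bonds change, and C8-C1 is half changed at 57% of that stretch. By this measure the two events are less synchronous than the forecaster expected. The blind forecast that O6-C7 would change before C8-C1 along the path holds: along the path C8-C1 lags behind O6-C7.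

Does the path pause anywhere between the two ends? Regarding the profile's shape, the forecast that the path would run in one stage holds: the path runs in one stage.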